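The two reactants are `C/[CH:5]=[C:9](/[CH3:8])N` and `[H]/[N:6]=[CH:4]/OC`, and the product is `[CH2:8]=[C:9](N)[CH:5](C)[CH:4]([NH2:6])OC`. In the first molecule the double bond runs from C5 to C9. C5 carries a methyl group and a hydrogen atom. C9 carries an amino group and the methyl carbon C8, one of whose hydrogen atoms is H8. In the second molecule C4 is doubly bonded to N6; C4 bears a methoxy group, and N6 bears a hydrogen atom. The labelled reaction is `C/[CH:5]=[C:9](\N)[CH3:8].[H]/[N:6]=[CH:4]/OC>>CO[CH:4]([NH2:6])[CH:5](C)[C:9](N)=[CH2:8]`. Two bonds form, C4-C5 and N6-H8, and C8-H8 breaks. As drawn, C9-C5 drops to a single bond, C8-C9 rises to a double bond, and C4-N6 drops to a single bond. At the transition state the reacting atoms form a ring of six atoms.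

The forecaster reasoned that the amino group on C9 pushes electron density toward C5. It reasoned likewise that the methoxy group and the nitrogen atom make C4 the carbon that takes up this density. From the structures one would then expect the carbon-carbon bond to change before the hydrogen atom moves. The forecaster argued that N6 would become basic enough to take H8 only once negative charge had gathered on it. The path was therefore expected to run in two stages through a single saddle point, with the hydrogen transfer as the second. The forecaster thought that this pairing of the two carbon atoms should keep the barrier below that of a hydrocarbon analogue. It reasoned also that the barrier would still carry the cost of breaking a bond between a methyl carbon and hydrogen. The transition state was expected to be central on the overall coordinate.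

Two conventions come before the numbers. For the energies, unless something else is named, an energy here is an electronic energy at B3LYP-D3(BJ)/def2-SVP in the gas phase, and a barrier is counted from the complex of the two partners. For the bonds, by bond order is meant the Wiberg bond order in the IAO basis.

The place to look on the way up is the six-membered ring, where H8 stands between C8 and N6 and where C4 faces C5: at 50% of the stretch of the path in which the bonds change the electronic energy at B3LYP-D3(BJ)/def2-SVP in the gas phase is 31.8 kcal/mol above the complex of the two partners, with C4-C5 at 2.06 Å (bond order 0.40), N6-H8 at 1.48 Å (0.30), C8-H8 at 1.25 Å (0.61). As for the saddle point itself, the transition state lies at 54% of the stretch of the path in which the bonds change. Its height comes out as a 33.3 kcal/mol barrier in electronic energy above the complex of the two partners at B3LYP-D3(BJ)/def2-SVP in the gas phase. A single-point energy on the same geometry gives a 39.5 kcal/mol barrier in electronic energy above the complex of the two partners at ωB97M-V/def2-TZVP//B3LYP-D3(BJ)/def2-SVP in the gas phase. On the height, the blind forecast of 23.0 kcal/mol for the barrier in electronic energy above the complex of the two partners at B3LYP-D3(BJ)/def2-SVP in the gas phase was 10.3 kcal/mol too low. Regarding the location, the blind forecast that the transition state would be central holds: judged by how far the bond changes have come, the transition state is central.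

Beyond the saddle point the thing to watch is where H8 has come to rest and how close C4 and C5 now are: at 75% of the stretch of the path in which the bonds change the electronic energy at B3LYP-D3(BJ)/def2-SVP in the gas phase is 18.9 kcal/mol above the complex of the two partners, with C4-C5 at 1.87 Å (bond order 0.76), N6-H8 at 1.03 Å (0.80), C8-H8 at 1.81 Å (0.10). The question of sequence remains for the two forming bonds. C4-C5 is half changed at 54% of the stretch of the path in which the bonds change, and N6-H8 is half changed at 55% of that stretch. The blind forecast that C4-C5 would change before N6-H8 along the path stays open: the calculation does not settle it. For the shape of the path as a whole, the forecast that the path would run in two stages does not hold: the path runs in one stage.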